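`C[C:5](=O)[O:3][N-:8][C:2](=[O:4])[C:6]1(C2CCC2)CC1`

Notes for later, on what "the barrier" means for one saddle point. Start with the drawing. N8 carries the negative charge and sits between two groups: on one side C2, a carbonyl carbon with O4 on it, and on the other side O3, the oxygen that holds an acetyl group with C5 as its carbonyl carbon. Next to C2 stands C6, a carbon of the cyclopropane ring, which also carries a cyclobutyl group. The reaction as drawn: `C[C:5](=O)[O:3][N-:8][C:2](=[O:4])[C:6]1(C2CCC2)CC1>>C[C:5](=O)[O-:3].C1CC([C:6]2([N:8]=[C:2]=[O:4])CC2)C1`.

As drawn, from left to right, this step is a Lossen rearrangement of an O-acyl hydroxamate anion to an isocyanate and a carboxylate ion.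

Comparing the two sides: C6-N8 forms, C6-C2 breaks and N8-O3 breaks, all in the same step. C2-N8 rises to a double bond. C6 ends up bonded to nitrogen in place of the carbonyl carbon, and the acetyl end leaves as a separate ion.

How high is the saddle point above the reactant? How far does that figure move when the kind of energy changes? And where does the step end?

One convention to pin down before any figure. Here the level is ωB97M-V/def2-TZVP//B3LYP-D3(BJ)/ma-def2-SVP (with p functions on hydrogen) in a conductor-like polarizable continuum model of water, energies are told in electronic energy and a barrier is measured from the reactant at its lowest located minimum, save where something else is named; the geometries were optimised in that medium too.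

Bare electronic energy comes first: the calculation puts the saddle point at a barrier of 29.5 kcal/mol above the reactant at its lowest located minimum, in electronic energy at ωB97M-V/def2-TZVP//B3LYP-D3(BJ)/ma-def2-SVP (with p functions on hydrogen) in a conductor-like polarizable continuum model of water.

Zero-point energy is the vibrational energy that every molecule keeps even in its vibrational ground state. With that term included, the saddle point stands at a barrier of 26.6 kcal/mol above the reactant at its lowest located minimum, in electronic energy with zero-point energy at ωB97M-V/def2-TZVP//B3LYP-D3(BJ)/ma-def2-SVP (with p functions on hydrogen) in a conductor-like polarizable continuum model of water.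

Next kind, enthalpy: here the step has a barrier of 27.3 kcal/mol above the reactant at its lowest located minimum, in enthalpy at ωB97M-V/def2-TZVP//B3LYP-D3(BJ)/ma-def2-SVP (with p functions on hydrogen) in a conductor-like polarizable continuum model of water.

Free energy now, with the modes treated as harmonic: the saddle point stands at a barrier of 24.5 kcal/mol above the reactant at its lowest located minimum, in free energy (harmonic, 1 atm) at ωB97M-V/def2-TZVP//B3LYP-D3(BJ)/ma-def2-SVP (with p functions on hydrogen) in a conductor-like polarizable continuum model of water. Seen as a shift against the electronic figure, at B3LYP-D3(BJ)/ma-def2-SVP (with p functions on hydrogen) in a conductor-like polarizable continuum model of water, free energy (harmonic, 1 atm) in place of electronic energy lowers the barrier, counted from the reactant at its lowest located minimum, by 5.0 kcal/mol.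

With the low modes handled after Grimme, the step has a barrier of 25.5 kcal/mol above the reactant at its lowest located minimum, in free energy (low modes after Grimme, 1 atm) at ωB97M-V/def2-TZVP//B3LYP-D3(BJ)/ma-def2-SVP (with p functions on hydrogen) in a conductor-like polarizable continuum model of water.

The remaining setting is the standard state. Taken at the molar standard state, the harmonic treatment gives a barrier of 24.5 kcal/mol above the reactant at its lowest located minimum, in free energy (harmonic, 1 M) at ωB97M-V/def2-TZVP//B3LYP-D3(BJ)/ma-def2-SVP (with p functions on hydrogen) in a conductor-like polarizable continuum model of water. The Grimme treatment at that standard state gives a barrier of 25.5 kcal/mol above the reactant at its lowest located minimum, in free energy (low modes after Grimme, 1 M) at ωB97M-V/def2-TZVP//B3LYP-D3(BJ)/ma-def2-SVP (with p functions on hydrogen) in a conductor-like polarizable continuum model of water.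

Now where the step leads. The step has a -31.5 kcal/mol reaction energy between the minima at the two ends of the path, in electronic energy at ωB97M-V/def2-TZVP//B3LYP-D3(BJ)/ma-def2-SVP (with p functions on hydrogen) in a conductor-like polarizable continuum model of water. The path shows a -37.3 kcal/mol reaction energy between the minima at the two ends of the path, in electronic energy at B3LYP-D3(BJ)/ma-def2-SVP (with p functions on hydrogen) in a conductor-like polarizable continuum model of water.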